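On seeing the structures, the forecaster thought of a ring expansion tied to a hydrogen shift, all in one event. The reaction is `O=[C:9]1C[NH:1]1.C[N:8]=[C:7]=[NH:6]>>C[N:8]1[CH:7]=[N:6][NH:1]C[C:9]1=O`. A three-membered ring, `O=[C:9]1C[NH:1]1`, meets the open chain `C[N:8]=[C:7]=[NH:6]`, and the product `C[N:8]1[CH:7]=[N:6][NH:1]C[C:9]1=O` holds a six-membered ring. As drawn, C7-H6, N1-N6 and N8-C9 form, while N6-H6 and N1-C9 break.

The forecaster reasoned that the carbonyl carbon of the small ring should be highly electrophilic, so that N8 would approach C9 readily. It reasoned that the carbonyl oxygen could absorb charge as that bond forms. The forecaster judged that parting N1 from C9 should be easy, but that N1 would have to reach N6 in the same motion, which it expected to be geometrically awkward. The shift of H6 from N6 to the neighbouring C7 was thought to be a tight and intrinsically costly motion. With so many bonds changing at one saddle point, the forecaster expected a barrier above those of ordinary additions. For the geometry, it expected the addition of N8 to C9 to be substantially advanced and the leaving bond to be stretched but still present. The forecaster concluded that the transition state should lie centrally between the complex and the product.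

Now to the calculation, beginning with names: partner A is `C[N:8]=[C:7]=[NH:6]`, which bears H6, N6, C7 and N8, and partner B is `O=[C:9]1C[NH:1]1`, which bears N1 and C9. The optimised saddle point, in which the reacting atoms form a ring of six atoms, has a single imaginary frequency of 816i cm-1. In that mode, N6-H6 makes up 78% of the stretching of the several forming and breaking bonds in the imaginary mode, and N8-C9 makes up 1% of the stretching of the several forming and breaking bonds in the imaginary mode.

The geometry comes next, bond by bond. Between the nitrogen of partner A and the carbonyl carbon of partner B, the computed structure has N8-C9 measuring 3.04 Å at the transition state, against N8-C9 measuring 1.38 Å at the product end of the path. The blind forecast of 1.92 Å for N8-C9 at the transition state came out 1.12 Å too short. The ring bond of partner B starts with N1-C9 measuring 1.34 Å at the reactant end of the path and stands with N1-C9 measuring 1.38 Å at the transition state. On this leaving bond, the forecast of 2.05 Å for N1-C9 came out 0.67 Å too long. The hydrogen is found with N6-H6 measuring 1.54 Å and C7-H6 measuring 1.20 Å, and the two nitrogen atoms with N1-N6 measuring 2.13 Å.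

How far has each bond come? A convention is needed here: by bond order is meant the Wiberg bond order in the IAO basis, by charge the IAO charge, at B3LYP-D3(BJ)/def2-SVP. On the hydrogen's side, N6-H6 has covered 73% of the way to its product bond order at the transition state, and C7-H6 has covered 63% of the way to its product bond order. Among the heavy atoms, N1-N6 has covered 21% of the way to its product bond order, N1-C9 has covered 12% of the way to its product bond order and N8-C9 has covered 2% of the way to its product bond order. In the comparison of the hydrogen shift with the ring opening, at the transition state, N1-C9 is less advanced than N6-H6. On average the several forming and breaking bonds stand at 34% of their change in bond order at the transition state. As to where the saddle point lies on the path, the blind forecast that the transition state would be central does not hold: the saddle point is early.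

The energies remain, and their convention is this: what follows is electronic energy at M06-2X/def2-TZVP on geometries from B3LYP-D3(BJ)/def2-SVP in the gas phase wherever nothing else is named, with each barrier counted from the complex of the two partners. The cost of deforming each partner on the way to the saddle point comes out unequal: the electronic distortion energy of partner B at B3LYP-D3(BJ)/def2-SVP in the gas phase, 0.7 kcal/mol, is smaller than that of partner A, 74.9 kcal/mol. Between the deformed partners the calculation finds an electronic interaction energy of -11.7 kcal/mol between the two distorted partners at the transition state at B3LYP-D3(BJ)/def2-SVP in the gas phase. The path ends with a -37.3 kcal/mol reaction energy in electronic energy between the minima at the two ends of the path at M06-2X/def2-TZVP//B3LYP-D3(BJ)/def2-SVP in the gas phase. The climb itself comes out as a 78.4 kcal/mol barrier in electronic energy above the complex of the two partners at M06-2X/def2-TZVP//B3LYP-D3(BJ)/def2-SVP in the gas phase. Concerning its height, the blind forecast of 42.0 kcal/mol for the barrier in electronic energy above the complex of the two partners at M06-2X/def2-TZVP//B3LYP-D3(BJ)/def2-SVP in the gas phase came out 36.4 kcal/mol too low.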